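Study note on one step, kept for later: `c1([C@@H](C)Oc2cc3c(cc2)ncc(c3)/[CH:3]=[CH:4]/C(=O)O)c(ccc(F)c1Cl)Cl.[cH:9]1[cH:6][cH:1][cH:7]o1>>Fc1ccc(c([C@H](Oc2cc3cc(cnc3cc2)[C@@H:3]2[C@H:4]([C@@H:7]3O[C@H:9]2[CH:6]=[CH:1]3)C(O)=O)C)c1Cl)Cl`.

The forecaster thought that the furan should be a poor partner here, because it would sacrifice its aromatic stabilisation and gain little in return in the adduct. The forecaster was shown the drawings, the bonds that change, the method and what was asked, and no number.

As drawn, the step is a Diels-Alder reaction.

My own reading of the drawing: C3 carries the quinoline ring and C4 the carboxylic acid group. C3-C9 and C4-C7 form, C3-C4 becomes a single bond, C9-C6 and C1-C7 drop to single bonds, and C6-C1 becomes double. In the product the furan oxygen bridges C7 and C9.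

Back to the barrier. The forecaster reasoned that the carboxylic acid would activate the alkene only moderately, and that the quinoline ring would help only slightly. It thought that the aryl group on C3 should hinder the approach, and it expected the conjugation of aryl ring, alkene and carboxyl group to be lost at the transition state. The forecaster argued that in the gas phase nothing would polarise the carbonyl group. The forecaster concluded that each of these would push the barrier up.

On geometry the forecaster reasoned that the carboxyl group would make C3 the electrophilic end of the alkene. It expected C9 to bond to C3 first, which would make C3-C9 the shorter forming bond. The forecaster thought that charge developing on C4 would be stabilised by the carboxyl group, and that C4-C7 would be the longer bond. The aryl group on C3 should oppose this somewhat, and the forecaster judged that the difference between the two bonds would be moderate. The forecaster reasoned that a weakly exothermic step would mean a fairly late transition state, and that this should hold both forming distances down.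

Now the calculation. The source of both geometries and energies is the neural network potential OrbMol v2. The potential was trained to match ωB97M-V/def2-TZVPD. Energies and geometries both include a correction from a small network taught on similar steps at the potential's target DFT level. Counting starts at the partners' complex, in gas-phase electronic energy.

Computed, this step carries a barrier of 25.2 kcal/mol. The blind guess of 27.0 kcal/mol for the barrier turned out 1.8 kcal/mol too high. The step as a whole comes with a reaction energy of -5.2 kcal/mol between the two end minima. The start is one located arrangement of the partners, in one conformer, which need not be the lowest.

Next, the transition state itself. GFN2-xTB provided both the charges and the Wiberg bond orders. The alkene part of that structure has C3-C4 with a bond order of 1.38 at the saddle. The furan ring shows C9-C6 with a bond order of 1.30, C6-C1 with a bond order of 1.57 and C1-C7 with a bond order of 1.29. Between the two partners stand C3-C9 with a bond order of 0.39 and C4-C7 with a bond order of 0.35. The furan has given up electron density at the saddle point, and the substrate has taken up electron density at the saddle point.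

For scale, the product has C3-C9 at 1.57 Å in the path's last minimum and a C4-C7 distance of 1.55 Å at the product end.

Now the distances themselves: the saddle point has C3-C9 measuring 2.08 Å at the transition state. The guess of 2.10 Å for C3-C9 lay 0.02 Å too long. The other forming bond shows C4-C7 of length 2.11 Å in the transition structure. The guess of 2.35 Å for C4-C7 turned out 0.24 Å too long. The carbonyl group on the alkene lies under the diene (endo), and the other approach is not told here.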